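`C[Si](C)(C)C[C:6]1=[CH:7][C@H:5](C)[O:8]1>>C[Si](C)(C)C[C:6](/[CH:7]=[CH:5]/C)=[O:8]`

`C[C@H:5]1[CH:7]=[C:6](C(=O)C(F)(F)F)[O:8]1>>C/[CH:5]=[CH:7]/[C:6](C(=O)C(F)(F)F)=[O:8]`

One class holds both reactions shown: taken from left to right as drawn, either one is a four-electron ring opening of a 2H-oxete.

The single change between the two structures is the group on C6: a (trimethylsilyl)methyl group in the (trimethylsilyl)methyl member, a trifluoroacetyl group in the trifluoroacetyl member. On the left-hand side of each reaction stands a four-membered ring with a methyl group on its one saturated carbon, C5. On the right-hand side stands an open-chain unsaturated ketone, with that methyl group at the far end of the chain. O8-C5 breaks, and the ring is gone with it. C6-C7 drops to a single bond. O8-C6 rises to a double bond, and C7-C5 rises to a double bond, so C6 becomes a carbonyl carbon. Both members change the same bonds between the same labelled atoms. The changed group sits directly on C6, an atom whose bonds change, on both sides of the arrow: on a ring carbon at the left, on the carbonyl carbon at the right. In the (trimethylsilyl)methyl member, a methylene carbon is attached to C6, and the silicon lies one atom beyond it. In the trifluoroacetyl member, a second carbonyl carbon is attached to C6, and it carries the trifluoromethyl group.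

The reaction energies compared come from the single level B3LYP-D3(BJ)/def2-SVP, for the gas phase; reaction energies are ranked with their signs, the more negative being the lower, and not ranked at 1.0 kcal/mol or less apart; reactants and products keep the structures optimised at B3LYP-D3(BJ)/def2-SVP, where their harmonic frequencies are computed as well; for both members the reaction energy is taken between the reactant and the product, each at its lowest located minimum, right-hand side less left-hand side; the conditions behind a free energy are an ideal gas at 1 atm for each molecule, and 298.15 K.

Taken in electronic energy, the reaction energy is -28.2 kcal/mol in the (trimethylsilyl)methyl member's case and -25.2 kcal/mol in the trifluoroacetyl member's; the difference comes to 3.0 kcal/mol, and the lower value belongs to the (trimethylsilyl)methyl member.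

For the reaction energy in free energy the calculation returns -29.3 kcal/mol for the (trimethylsilyl)methyl member and -25.6 kcal/mol for the trifluoroacetyl member: a difference of 3.7 kcal/mol, and the (trimethylsilyl)methyl member lies lower.

On paper, the trifluoroacetyl member's reaction forwards and the (trimethylsilyl)methyl member's backwards add up to an exchange, whose energy is the trifluoroacetyl member's reaction energy less the (trimethylsilyl)methyl member's.

The step from electronic energy to free energy changes the reaction energy of the (trimethylsilyl)methyl member by -1.1 kcal/mol and that of the trifluoroacetyl member by -0.4 kcal/mol; the difference reads +3.0 kcal/mol in electronic energy and +3.7 kcal/mol in free energy and so changes by 0.7 kcal/mol.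

The count for this class covers 368 pairs built from 264 reactions: this change of the kind of energy shifts a reaction energy by 1.4 kcal/mol and the difference within a pair by 0.4 kcal/mol, median sizes; in eight pairs out of ten the difference changes by at most 0.7 kcal/mol; of 303 pairs with a lower member in electronic energy, that member is still the lower in free energy in 290, the other one in none, and the call is too close in 13; this pair is part of that count.

On a further pair from this class, the difference in free energy can be put equal to the one in electronic energy, a rule that is off by 0.7 kcal/mol or less eight times out of ten; the lower member stays the lower in 290 of 303 pairs that can be ranked; single reaction energies are shifted at least twice as much, 1.4 kcal/mol against 0.4 kcal/mol in the median; whether the harmonic treatment is right in itself, these counts do not say.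

In this pair the difference changes by 0.7 kcal/mol, within the rule's 0.7 kcal/mol; and the (trimethylsilyl)methyl member keeps the lower reaction energy from electronic energy to free energy.

How often such an estimate holds was counted on some computed cases of the class; for further cases it may hold less often.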